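Start with what the drawing shows: `C/[N+:1]([O-:9])=[CH:7]/c1cccs1.N#CC[CH:2]=[CH2:8]>>C[N:1]1[O:9][C@@H:2](CC#N)[CH2:8][C@H:7]1c1cccs1`. In the left partner, C7 carries a thiophene ring and a hydrogen, and a double bond joins it to N1. N1 carries a methyl group and O9, with a formal positive charge on N1 and a formal negative charge on O9. In the right partner, C2 carries a cyanomethyl group and C8 is a bare methylene end, and a double bond joins the two.

Which bonds change? Two bonds form, C7-C8 and O9-C2. C7-N1 drops to a single bond, and so does C8-C2. The product contains a ring of N1, O9, C2, C8 and C7, with the methyl group on N1, the cyanomethyl group on C2 and the thiophene ring on C7.

As drawn, from left to right, this step is a 1,3-dipolar cycloaddition of a nitrone to an alkene.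

The saddle point between the two ends of this step has the exo shape, with cyanomethyl as the reference group. How high does it stand, and in what terms is that height counted? Any figure needs its terms stated first. Energies are given in electronic energy at ωB97M-V/def2-TZVP//B3LYP-D3(BJ)/def2-SVP in the gas phase and a barrier is counted from the complex of the two partners, unless something else is named. For this step the calculation finds a barrier that comes to 23.0 kcal/mol above the complex of the two partners, in electronic energy at ωB97M-V/def2-TZVP//B3LYP-D3(BJ)/def2-SVP in the gas phase.

Is that the one number for this saddle point, or does it move when the method changes and the structures stay? Level after level on the same structures (the saddle point and the minima on both sides, from B3LYP-D3(BJ)/def2-SVP), the barrier in electronic energy above the complex of the two partners in the gas phase reads 21.2 kcal/mol at B3LYP-D3(BJ)/def2-SVP, 20.2 kcal/mol at M06-2X/6-31G(d), 23.9 kcal/mol at M06-2X/def2-TZVP, 26.0 kcal/mol at ωB97X-D/def2-TZVP and 23.0 kcal/mol at ωB97M-V/def2-TZVP.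

How large is the shift from the method that produced the structures to the others beside it? One comparison starts at that method: from B3LYP-D3(BJ)/def2-SVP to M06-2X/def2-TZVP//B3LYP-D3(BJ)/def2-SVP the barrier, counted from the complex of the two partners, rises by 2.7 kcal/mol; both barriers are in electronic energy in the gas phase. A second comparison starts from the same place: from B3LYP-D3(BJ)/def2-SVP to ωB97X-D/def2-TZVP//B3LYP-D3(BJ)/def2-SVP the barrier, counted from the complex of the two partners, rises by 4.8 kcal/mol; both barriers are in electronic energy in the gas phase.

What happens to the barrier once a continuum surrounds the molecules? Two solvents enter here, each through two continuum models. For the first solvent, going from the gas phase to a conductor-like polarizable continuum model of acetonitrile at B3LYP-D3(BJ)/def2-SVP, in electronic energy, moves the barrier, counted from the complex of the two partners, by 0.2 kcal/mol: the two values count as about the same. With its second model, going from the gas phase to the SMD (solvation model based on density) continuum model of acetonitrile at B3LYP-D3(BJ)/def2-SVP, in electronic energy, moves the barrier, counted from the complex of the two partners, by 0.0 kcal/mol: the two values count as about the same. For the other solvent, going from the gas phase to a conductor-like polarizable continuum model of toluene at B3LYP-D3(BJ)/def2-SVP, in electronic energy, moves the barrier, counted from the complex of the two partners, by 0.2 kcal/mol: the two values count as about the same. With the second model of that solvent, going from the gas phase to the SMD (solvation model based on density) continuum model of toluene at B3LYP-D3(BJ)/def2-SVP, in electronic energy, moves the barrier, counted from the complex of the two partners, by 0.5 kcal/mol: the two values count as about the same.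

Where does the step lead, once the ring is closed?

The step shows a reaction energy of -11.3 kcal/mol between the minima at the two ends of the path, in electronic energy at B3LYP-D3(BJ)/def2-SVP in the gas phase.

The path has a reaction energy of -19.9 kcal/mol between the minima at the two ends of the path, in electronic energy at ωB97M-V/def2-TZVP//B3LYP-D3(BJ)/def2-SVP in the gas phase.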